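`C[CH:8]([OH:7])[C:1](O)(O)[CH:2]=O`

A: Four reacting atoms make up the ring at the saddle point of this step: C1, C2, O7 and C8. Here is the reaction: `C[CH:8]([OH:7])[C:1](O)(O)[CH:2]=O>>C[CH:8]=[C:1](O)O.O=[CH:2][OH:7]`.

B: Read it off the structures. What changes around that ring?

A: In the reactant, O7 is the hydroxyl oxygen on C8, and C2 is the carbonyl carbon attached to C1. The C2-O7 bond forms. C1-C2 breaks and C8-O7 breaks. C1-C8 rises to a double bond.

B: And the groups outside the ring?

A: The methyl group stays on C8, and the two hydroxyl groups stay on C1. Those atoms end up in one product, while C2 leaves with O7 in the other.

B: Where was the geometry found?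

A: The saddle point and the minima on both sides were optimised at B3LYP-D3(BJ)/def2-SVP, and each other level here is a single point on those geometries.

B: That leaves three questions. How high is the barrier at that level, what do the single points give, and how large is each shift?

A: What follows is electronic energy at B3LYP-D3(BJ)/def2-SVP in the gas phase wherever nothing else is named, with each barrier counted from the minimum at the reactant end of the path. For the optimisation level itself, the calculation has a 54.6 kcal/mol barrier in electronic energy above the minimum at the reactant end of the path at B3LYP-D3(BJ)/def2-SVP in the gas phase.

B: And the single points, one at a time?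

A: The first brings a 54.7 kcal/mol barrier in electronic energy above the minimum at the reactant end of the path at B3LYP/def2-SVP//B3LYP-D3(BJ)/def2-SVP in the gas phase. The second yields a 58.4 kcal/mol barrier in electronic energy above the minimum at the reactant end of the path at ωB97M-V/def2-TZVP//B3LYP-D3(BJ)/def2-SVP in the gas phase.

B: Now the reaction energies, in the same order of levels.

A: The optimisation level has a -5.2 kcal/mol reaction energy in electronic energy between the minima at the two ends of the path at B3LYP-D3(BJ)/def2-SVP in the gas phase. The first single point brings a -7.9 kcal/mol reaction energy in electronic energy between the minima at the two ends of the path at B3LYP/def2-SVP//B3LYP-D3(BJ)/def2-SVP in the gas phase. The second yields a -1.0 kcal/mol reaction energy in electronic energy between the minima at the two ends of the path at ωB97M-V/def2-TZVP//B3LYP-D3(BJ)/def2-SVP in the gas phase.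

B: Then the shifts. What does the dispersion term do to the barrier?

A: At B3LYP-D3(BJ)/def2-SVP, in electronic energy, the D3(BJ) dispersion term moves the barrier, counted from the minimum at the reactant end of the path, by 0.1 kcal/mol, which counts as about the same.

B: And the shift for the last level, set against the geometry's own?

A: Going from B3LYP-D3(BJ)/def2-SVP to ωB97M-V/def2-TZVP//B3LYP-D3(BJ)/def2-SVP, in electronic energy in the gas phase, raises the barrier, counted from the minimum at the reactant end of the path, by 3.9 kcal/mol.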